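`[BH3-:5][NH3+:7].FC(F)C[CH:6]=[O:9]`

Two bonds have to be made, H7-O9 and H5-C6, and two have to be broken, H7-N7 and B5-H5: H5 goes from B5 to C6, and H7 goes from N7 to O9. C6-O9 drops to a single bond. The whole reaction, with its labels, is `[BH3-:5][NH3+:7].FC(F)C[CH:6]=[O:9]>>[BH2:5][NH2:7].FC(F)C[CH2:6][OH:9]`.

Two small molecules go in. One is ammonia borane, `[BH3-:5][NH3+:7]`, drawn with a formal negative charge on B5 and a formal positive charge on N7. B5 carries three hydrogens, H5 among them, and N7 carries three, H7 among them. The other is an aldehyde, `[O:9]=[CH:6]CC(F)F`. C6 is its carbonyl carbon and O9 its oxygen. C6 bears one hydrogen of its own and a methylene group, and that methylene group bears a difluoromethyl group. The two fluorines sit on the carbon two bonds away from C6.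

Two molecules come out. The one made from the aldehyde is `[OH:9][CH2:6]CC(F)F`, a primary alcohol. C6 now holds the former H5 beside its own hydrogen, and O9 holds the former H7. The methylene group still stands on C6, and the difluoromethyl group still stands on the methylene group, with both fluorines on their carbon. The chain of three carbons runs unbroken from aldehyde to alcohol. The other product is aminoborane, `BN`, with labels `[BH2:5][NH2:7]`. B5 keeps two hydrogens, N7 keeps two hydrogens, and the two atoms stay joined to each other. Both are drawn neutral here.

As drawn, this reaction is a transfer of two hydrogens from an amine borane to a carbonyl group; a card of that class is counted over 43 such reactions that we have computed ourselves, each with a path that joins its two ends; all of them pair ammonia borane or an amine borane with an aliphatic aldehyde. A barrier counts from the separated molecules; all energies are electronic, at ωB97M-V/def2-TZVP//B3LYP-D3(BJ)/def2-SVP in the gas phase. The card's median barrier is 2.9 kcal/mol, and eight of ten of its barriers lie between 0.8 kcal/mol and 5.4 kcal/mol. The card's test on itself: each member is left out in turn and given the median of the others; the mean absolute error is 1.8 kcal/mol, and 65% of the estimates lie within two kcal/mol. For this reaction the estimate, the median of the other members, is 3.2 kcal/mol. The barrier from the calculation itself is 2.9 kcal/mol. That lies inside the span of the card's middle eight tenths. The estimate missed by 0.3 kcal/mol, too high; that is smaller than the card's mean error of 1.8 kcal/mol. At the saddle point, H7-O9: between 1.33 Å and 1.41 Å in eight of ten of the card's reactions, 1.38 Å by the card's estimate, 1.39 Å in the calculation; H5-C6: between 1.36 Å and 1.42 Å in eight of ten of the card's reactions, 1.39 Å by the card's estimate, 1.42 Å in the calculation; H7-N7: between 1.13 Å and 1.16 Å in eight of ten of the card's reactions, 1.14 Å by the card's estimate, 1.13 Å in the calculation; B5-H5: between 1.35 Å and 1.38 Å in eight of ten of the card's reactions, 1.37 Å by the card's estimate, 1.35 Å in the calculation. By how far its bonds have changed, this is an early transition state.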